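Start with what sits on the reacting atoms in `[CH2:7]=[N+:8]=[N-:4].COC(=O)[C:9]#[C:5]C(F)(F)F>>COC(=O)[C:9]1=[C:5](C(F)(F)F)[N:4]=[N:8][CH2:7]1`. C9 carries the methyl ester group through its carbonyl carbon, and C5 carries the trifluoromethyl group. These two carbons are the ends of the triple bond, so the alkyne has a substituent at each end and no hydrogen on either. C7 carries two hydrogens and is otherwise bonded only to N8. The step drawn here, read from left to right, is a 1,3-dipolar cycloaddition of a diazo compound to an alkyne.

The diazo partner is diazomethane, a chain of three atoms, C7, N8 and N4, drawn with a double bond between each neighbouring pair. N8 bears the formal positive charge, N4 the formal negative charge, and C7 is uncharged. The other partner has a chain of four carbons: the ester carbonyl carbon, C9, C5 and the trifluoromethyl carbon.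

The two ends of the diazo chain each gain a new partner. C7-C9 forms, so the methylene end bonds to the alkyne carbon holding the ester group. N4-C5 forms, so the terminal nitrogen bonds to the alkyne carbon holding the trifluoromethyl group. Two bonds form and none breaks. C7-N8 drops to a single bond. C9-C5 is drawn as a triple bond in the reactant and as a double bond in the product. N8-N4 is drawn as a double bond on both sides. At the saddle point the reacting atoms form a ring of five atoms.

New in the product `COC(=O)[C:9]1=[C:5](C(F)(F)F)[N:4]=[N:8][CH2:7]1` is a ring of five atoms, closed by those two new bonds. C7 is now a ring methylene group between N8 and C9, N4 and N8 carry no formal charge, and the ester and trifluoromethyl groups sit on the ring double bond.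

Gas phase, electronic energies, barriers from the separated molecules; the geometries come from B3LYP-D3(BJ)/def2-SVP. This step's barrier is 5.5 kcal/mol at B3LYP-D3(BJ)/def2-SVP and 7.8 kcal/mol at B3LYP-D3(BJ)/def2-TZVP: it moves by +2.3 kcal/mol. Eight of ten of the 226 steps of its class computed alike show a move between +1.8 kcal/mol and +4.6 kcal/mol, with a median of +2.8 kcal/mol: this step lies inside that span. A next step of this class computed alike: its barrier at B3LYP-D3(BJ)/def2-SVP plus the class's median, give or take 1.8 kcal/mol, is what to expect at B3LYP-D3(BJ)/def2-TZVP: it held in eight of ten or more of these steps. For this step the sum is 8.3 kcal/mol and the barrier at B3LYP-D3(BJ)/def2-TZVP 7.8 kcal/mol: 0.5 kcal/mol apart, within the allowance.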